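`O=[C:6]1N[CH2:9]1.N=[C:5]=[CH2:1]`

Bonds to make: C9-C5 and C1-C6; bond to break: C9-C6; all three stand in `O=[C:6]1N[CH2:9]1.N=[C:5]=[CH2:1]>>[H]/N=[C:5]1/[CH2:1][C:6](=O)N[CH2:9]1`. Steps of two public data sets, computed anew, with the same pattern of forming, breaking and order-changing bonds between the same elements make up its class.

The first molecule, `O=[C:6]1[CH2:9]N1`, is an aziridinone: a three-membered ring of C6, C9 and one nitrogen, and that nitrogen carries a hydrogen. C6 is the carbonyl carbon of the ring, with its oxygen doubly bonded and single bonds to the ring nitrogen and to C9. C9 is a methylene carbon, with two hydrogens and single bonds to the ring nitrogen and to C6. The second molecule, `[CH2:1]=[C:5]=N`, is the parent ketenimine, with hydrogen as its only substituent. C1 is its methylene end, doubly bonded to the central carbon C5, and C5 is doubly bonded on its other side to a nitrogen bearing one hydrogen.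

In this step C9-C6 breaks, and the three-membered ring is lost. C9-C5 forms, joining the methylene carbon of the ring to the central carbon of the ketenimine. C1-C6 forms, joining the methylene end of the ketenimine to the carbonyl carbon. C1-C5 drops to a single bond. At the saddle point the reacting atoms C9, C5, C1 and C6 form a ring of four atoms.

New in the product `[H]/N=[C:5]1\[CH2:9]N[C:6](=O)[CH2:1]1` is a five-membered ring holding an amide, with C6 as its carbonyl carbon, and C5 bears the imine nitrogen outside that ring.

On geometries from B3LYP-D3(BJ)/def2-SVP throughout: electronic energies in the gas phase, with barriers from the separated molecules. From B3LYP/def2-SVP to B3LYP-D3(BJ)/def2-SVP this step's barrier goes from 38.5 kcal/mol to 33.9 kcal/mol: by -4.6 kcal/mol. That move has a median of -7.1 kcal/mol in its class (189 steps computed alike) and runs from -8.6 kcal/mol to -5.6 kcal/mol in eight of ten: this step lies over the upper end of that span. Add the class's median to a barrier at B3LYP/def2-SVP: in eight of ten or more of these steps the sum lay within 1.5 kcal/mol of the barrier at B3LYP-D3(BJ)/def2-SVP; on a next step of the class allow for as much. For this step the sum is 31.4 kcal/mol and the barrier at B3LYP-D3(BJ)/def2-SVP 33.9 kcal/mol: 2.5 kcal/mol apart, outside the allowance; without the median added the miss is 4.6 kcal/mol; this step is one of the 189 steps counted.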